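Two carbonyl groups are directly bonded to each other in `Br[C:1]1=[CH:8][C:2](=[O:4])[C:5](=[O:3])[O:7]1`: C2 bears O4, C5 bears O3, and the bond C5-C2 joins them. The molecule is a ring of five atoms, C1, C8, C2, C5 and O7, made up of four carbons and one oxygen. Bromine sits on C1, which is also bonded to the ring oxygen O7 and doubly bonded to C8. C8 carries one hydrogen and connects C1 to the carbonyl carbon C2. O7 links C1 to C5, and C5 is the carbonyl carbon of an ester group inside the ring, with O7 on one side and C2 on the other. The reaction as drawn is `Br[C:1]1=[CH:8][C:2](=[O:4])[C:5](=[O:3])[O:7]1>>Br[C:1]([CH:8]=[C:2]=[O:4])=[O:7].[C-:5]#[O+:3]`. As drawn, from left to right, this step is a loss of carbon monoxide from a furan-2,3-dione to an alpha-oxoketene.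

C5 is the atom that departs from the ring, and it takes O3 with it. Two bonds break, O7-C5 and C5-C2, and these are the two ring bonds at C5. C5-O3 rises to a triple bond in the small fragment, `[C-:5]#[O+:3]`, which is carbon monoxide, with a formal negative charge on C5 and a formal positive charge on O3. The other fragment, `[O:4]=[C:2]=[CH:8][C:1](=[O:7])Br`, is an open chain running through C1, C8 and C2. In it, O7-C1 rises to a double bond, C2-C8 rises to a double bond, and C8-C1 drops to a single bond. C1 now bears bromine and O7 as an acyl bromide group, C8 keeps its hydrogen, and C2 is the ketene carbon, with double bonds to C8 and O4.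

The geometries come from B3LYP-D3(BJ)/def2-SVP; the barriers, electronic energies in the gas phase, count from the reactant at its lowest located minimum. From M06-2X/def2-TZVP to ωB97M-V/def2-TZVP this step's barrier goes from 18.8 kcal/mol to 18.2 kcal/mol: by -0.6 kcal/mol. The class's own record, 219 steps computed alike: a median move of -1.0 kcal/mol, eight of ten from -1.5 kcal/mol to -0.4 kcal/mol: this step lies inside that span. A next step of this class computed alike: its barrier at M06-2X/def2-TZVP plus the class's median, give or take 0.6 kcal/mol, is what to expect at ωB97M-V/def2-TZVP: it held in eight of ten or more of these steps. This step's own sum, 17.8 kcal/mol, misses its barrier at ωB97M-V/def2-TZVP by 0.4 kcal/mol: within the allowance.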